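The question: which bonds change in `F[c:5]1nc[cH:2][n:3][n:1]1.C[Si](C)(C)C[C:6]#[CH:7]>>C[Si](C)(C)C[c:6]1[cH:2]cn[c:5](F)[cH:7]1.[N:3]#[N:1]`, and how high is the barrier of this step in two kinds of calculation? Fluorine sits on C5 of `F[c:5]1nc[cH:2][n:3][n:1]1`, and C5 stands between N1 and the ring's third nitrogen. Hydrogen sits on C2, whose neighbours are N3 and a ring carbon that also bears hydrogen. N1 and N3 are bonded to each other. In the alkyne `[CH:7]#[C:6]C[Si](C)(C)C`, C7 is the terminal carbon and bears hydrogen, while C6 bears a methylene group that carries the trimethylsilyl group.

As drawn, from left to right, this step is a Diels-Alder reaction of a triazine or pyridazine with an alkyne in which dinitrogen leaves in the same kinetic step. From the saddle point the path followed at this level leads down to the aromatic ring and dinitrogen and passes the bicyclic adduct's geometry without stopping at a minimum.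

C5 and C2 stand opposite each other in the ring, and each takes one alkyne carbon: C5-C7 forms and C2-C6 forms. C5-N1 breaks and N3-C2 breaks, and N1 and N3 leave as `[N:3]#[N:1]`. What is new in `C[Si](C)(C)C[c:6]1[cH:2]cn[c:5](F)[cH:7]1` is a six-membered ring of five carbons and one nitrogen. C5 now bears C7 in place of N1, and C2 bears C6 in place of N3. C6 and C7, joined by a triple bond in the alkyne, are now ring atoms.

Gas phase, electronic energies, barriers from the separated molecules; the geometries come from B3LYP-D3(BJ)/def2-SVP. The barrier of this step: 27.7 kcal/mol at B3LYP/def2-SVP; 17.6 kcal/mol at B3LYP-D3(BJ)/def2-SVP; the move, -10.1 kcal/mol. The moves of 296 steps computed alike in its class have the median -10.0 kcal/mol; eight of ten are found in the span from -11.9 kcal/mol to -8.5 kcal/mol: this step lies inside that span. Take what B3LYP/def2-SVP gives for the barrier of a next step computed alike, add the class's median, and the result estimates the B3LYP-D3(BJ)/def2-SVP barrier within an allowance of 1.9 kcal/mol: among the steps counted the allowance covered eight of ten or more. The bare distance between this step's two barriers is 10.1 kcal/mol; after the median is added the sum, 17.7 kcal/mol, stands 0.1 kcal/mol away, within the allowance. This step does not belong to the 296 steps counted.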